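Look at the reactant side as drawn: two enamines, `C/[CH:6]=[CH:7]\N` and `C=[CH:9][NH2:2]`. In one of them a methyl group sits on C6, the C7-C6 double bond comes next, and C7 carries an amino group. In the other a vinyl group holds the amino nitrogen N2 on C9. The product is `C=[CH:9][CH:6](C)[CH:7](N)[NH2:2]`. C6-C9 forms and C7-N2 forms, while N2-C9 breaks, so the vinyl group ends up on C6 and the amino group N2 on C7. C7-C6 drops to a single bond. The reacting atoms C6, C7, N2 and C9 close a ring of four atoms at the transition state. You need to know where the path starts for these two enamines: at the reactant end of the path the two partners lie side by side in one complex.

Atom by atom, the IAO charge, at B3LYP-D3(BJ)/def2-SVP, in e at the reactant end of the path, then at the transition state, then at the product end: C9 -0.01, 0.01, -0.11; N2 -0.49, -0.41, -0.56; C7 -0.03, 0.08, 0.11; C6 -0.23, -0.16, -0.10.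

Which atom of the ring stands out? C7 is the alkene carbon of the methyl-bearing enamine that already holds an amino group, and among the labelled atoms C7 has become more positive by 0.11 e on the way to the transition state, more than any other. For the four ring atoms C6, C7, N2 and C9 as a set, taken together, the labelled atoms bear less charge, whatever its sign, at the transition state than at either end of the path.

Reactant end of the path, transition state, product end: in that order, the Wiberg orders (IAO basis, at B3LYP-D3(BJ)/def2-SVP) of the bonds that change: C6-C9 0.00, 0.80, 1.02; C7-N2 0.00, 0.51, 1.01; N2-C9 1.15, 0.85, 0.01; C7-C6 1.80, 1.04, 0.96.

For the ring of four atoms, the synchronicity at the transition state is 0.74: it is counted only over the bonds that form or break (C6-C9, C7-N2 and N2-C9), not over those that only change their order, and 1 would mean that all of them have gone through the same share of their change in bond order. And which bond does the motion across the saddle point belong to? The vibrational analysis of the four-atom ring settles that: the transition state has a single imaginary frequency of 476i cm-1; of the stretching of the three forming and breaking bonds in that mode C7-N2 makes up the largest share, 86%. C7-N2 is the bond by which the amino nitrogen arrives at the carbon next to C6, and C7, the alkene carbon described above, is one end of that bond. For moving the amino group N2 from the vinyl carbon C9 onto C7, the calculation finds a 58.6 kcal/mol barrier in electronic energy above the separated molecules at ωB97M-V/def2-TZVP//B3LYP-D3(BJ)/def2-SVP in the gas phase.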